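`Clc1ccc([N:2]=[N+:3]=[N-:7])cc1.C[C:6]#[C:9]c1ccccn1`

The bonds that have to be made are N2-C9 and N7-C6, in the reaction `Clc1ccc([N:2]=[N+:3]=[N-:7])cc1.C[C:6]#[C:9]c1ccccn1>>C[c:6]1[n:7][n:3][n:2](-c2ccc(Cl)cc2)[c:9]1-c1ccccn1`. N2 is the azide nitrogen that carries the chlorophenyl ring, and N7 is the terminal nitrogen of the chain N2, N3, N7. C9 carries the pyridine ring and C6 the methyl group, and these two carbons are joined by a triple bond. No link between two atoms is drawn as broken: N3-N7 and C9-C6 remain in the product as bonds of the new ring. That ring is five-membered and contains three nitrogen atoms and two carbon atoms. As drawn, from left to right, this step is a 1,3-dipolar cycloaddition of an azide to an alkyne.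

How high is the saddle point that connects these two ends of the step? From where is that height counted, and how far does the figure move when the level changes on the same structures? To fix the terms, the level is ωB97M-V/def2-TZVP//B3LYP-D3(BJ)/def2-SVP in the gas phase, the energies are given in electronic energy and a barrier is counted from the separated molecules, unless something else is named. The calculation finds a barrier that comes to 19.0 kcal/mol in electronic energy above the separated molecules at ωB97M-V/def2-TZVP//B3LYP-D3(BJ)/def2-SVP in the gas phase.

The separated molecules are one possible zero. At the reactant end of the path lies a second one, the minimum in which the two partners form a complex. The same saddle point carries a barrier that comes to 26.9 kcal/mol in electronic energy above the complex of the two partners at ωB97M-V/def2-TZVP//B3LYP-D3(BJ)/def2-SVP in the gas phase. Both figures describe one structure and differ in their zero. The gap between the two zeros can also be read at the level of the geometries. Counted from the complex of the two partners the barrier in electronic energy at B3LYP-D3(BJ)/def2-SVP in the gas phase is 10.8 kcal/mol higher than counted from the separated molecules. The depth of the complex is no sharp number here: in a double-zeta basis close partners borrow each other's basis functions, and that lowers both the complex and the transition state by a few kcal/mol against the separated molecules.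

The second question concerns the level of theory, with the structures left as they are. Level after level on the same structures (the saddle point and the minima on both sides, from B3LYP-D3(BJ)/def2-SVP), the barrier in electronic energy above the separated molecules in the gas phase reads 13.1 kcal/mol at B3LYP-D3(BJ)/def2-SVP, 16.4 kcal/mol at B3LYP-D3(BJ)/def2-TZVP, 19.0 kcal/mol at M06-2X/6-311+G(d,p), 13.4 kcal/mol at PBE0-D3(BJ)/def2-SVP and 19.0 kcal/mol at ωB97M-V/def2-TZVP. Three comparisons with the level of the geometries can be drawn from this series. The first stays with the same functional: with B3LYP-D3(BJ)/def2-SVP as the reference, B3LYP-D3(BJ)/def2-TZVP//B3LYP-D3(BJ)/def2-SVP gives a barrier, counted from the separated molecules, that is 3.3 kcal/mol higher, in electronic energy in the gas phase. The second changes the method and the basis: with B3LYP-D3(BJ)/def2-SVP as the reference, M06-2X/6-311+G(d,p)//B3LYP-D3(BJ)/def2-SVP gives a barrier, counted from the separated molecules, that is 5.9 kcal/mol higher, in electronic energy in the gas phase. The third changes the functional alone: with B3LYP-D3(BJ)/def2-SVP as the reference, PBE0-D3(BJ)/def2-SVP//B3LYP-D3(BJ)/def2-SVP moves the barrier, counted from the separated molecules, by no more than 0.3 kcal/mol, in electronic energy in the gas phase: the two values count as about the same.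

What remains is where the step leads, the ring compound `Cc1nnn(-c2ccc(Cl)cc2)c1-c1ccccn1`. The step has a reaction energy of -58.8 kcal/mol in electronic energy between the minima at the two ends of the path at B3LYP-D3(BJ)/def2-SVP in the gas phase. The path closes with a reaction energy of -63.2 kcal/mol in electronic energy between the minima at the two ends of the path at ωB97M-V/def2-TZVP//B3LYP-D3(BJ)/def2-SVP in the gas phase.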